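`[CH:5]#[N+:3][NH-:4].CC(C)(C)[CH:7]=[CH2:9]`

C5-C9 and N4-C7 are the bonds to be made, and C5-N3 and C9-C7 are the multiple bonds to be reduced, in the reaction as drawn: `[CH:5]#[N+:3][NH-:4].CC(C)(C)[CH:7]=[CH2:9]>>CC(C)(C)[C@@H:7]1[NH:4][N:3]=[CH:5][CH2:9]1`. As drawn, from left to right, this step is a 1,3-dipolar cycloaddition of a nitrile imine to an alkene.

The nitrile imine, `[CH:5]#[N+:3][NH-:4]`, is a chain of three heavy atoms. Its carbon end, C5, carries one hydrogen and is joined to N3 by a triple bond. The central atom, N3, bears a formal positive charge and is singly bonded to N4. The nitrogen end, N4, bears one hydrogen and a formal negative charge. The alkene, `CC(C)(C)[CH:7]=[CH2:9]`, is terminal. Its double bond joins C9, a methylene end with two hydrogens, to C7, which carries one hydrogen and a tert-butyl group.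

Each end of the chain meets one carbon of the alkene. The carbon end C5 meets the methylene end C9, and C5-C9 forms. The nitrogen end N4 meets the substituted carbon C7, and N4-C7 forms. In the same step, C9-C7 drops to a single bond and C5-N3 drops to a double bond.

The product, `CC(C)(C)[C@@H:7]1[NH:4][N:3]=[CH:5][CH2:9]1`, holds a new ring of five atoms, closed by the two new bonds, and neither nitrogen in it carries a formal charge. N4 now bears its hydrogen, C7 and N3. C5 bears its hydrogen, C9 and a double bond to N3. C7 is a stereocentre, drawn with one configuration, and bears the tert-butyl group, one hydrogen, N4 and C9.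

The geometries come from B3LYP-D3(BJ)/def2-SVP; the barriers, electronic energies in the gas phase, count from the separated molecules. The barrier of this step: 4.2 kcal/mol at B3LYP-D3(BJ)/def2-SVP; 6.6 kcal/mol at B3LYP-D3(BJ)/def2-TZVP; the move, +2.4 kcal/mol. Of its class 173 steps are computed alike: for them that move has a median of +2.6 kcal/mol, and eight of ten lie between +2.1 kcal/mol and +3.9 kcal/mol: this step lies inside that span. Add the class's median to a barrier at B3LYP-D3(BJ)/def2-SVP: in eight of ten or more of these steps the sum lay within 1.3 kcal/mol of the barrier at B3LYP-D3(BJ)/def2-TZVP; on a next step of the class allow for as much. For this step the sum is 6.8 kcal/mol and the barrier at B3LYP-D3(BJ)/def2-TZVP 6.6 kcal/mol: 0.2 kcal/mol apart, within the allowance; with nothing added the two barriers lie 2.4 kcal/mol apart; this step is itself among the 173 steps counted.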